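The isopropoxy member: `[N-:2]=[N+:6]=[O:1].CC(C)O[CH:3]=[C:4](C)C>>CC(C)O[C@H:3]1[N:2]=[N:6][O:1][C:4]1(C)C`

The ethoxycarbonyl member: `[N-:2]=[N+:6]=[O:1].CCOC(=O)[CH:3]=[C:4](C)C>>CCOC(=O)[C@H:3]1[N:2]=[N:6][O:1][C:4]1(C)C`

The two reactions shown share their class: either one, taken from left to right as drawn, is a 1,3-dipolar cycloaddition of nitrous oxide to an alkene.

One group is all that differs between the two drawings: the substituent on C3. The isopropoxy member carries an isopropoxy group there, attached through its ether oxygen; the ethoxycarbonyl member carries an ethoxycarbonyl group, attached through its carbonyl carbon. Left-hand side, both members: two separate molecules, nitrous oxide and an alkene. The nitrous oxide is a chain of N2, N6 and O1, with a formal negative charge on N2 and a formal positive charge on N6. The alkene has its double bond between C3 and C4; C4 carries two methyl groups, C3 one hydrogen and the varied group. Right-hand side, both members: one molecule, a five-membered ring running C3, N2, N6, O1, C4 and back to C3. New on the right are the bonds O1-C4 and N2-C3. C4-C3 drops to a single bond, and so does O1-N6; the formal charges are gone. No drawn bond is lost outright. The varied group stands directly on C3 on both sides: on the left on a carbon of the double bond, next to C4; on the right on a ring carbon that holds the new N2-C3 bond.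

One definition serves both members: right-hand side less left-hand side, taken between the separate, relaxed molecules of the two sides; lower means further towards the negative; at 1.0 kcal/mol or less apart, two reaction energies are too close to call; the four numbers rest on the structures optimised in the gas phase; neither the kind of energy nor the level changes: each number is an electronic reaction energy at B3LYP-D3(BJ)/def2-SVP. The isopropoxy member's reaction energy in the gas phase amounts to -8.8 kcal/mol, the ethoxycarbonyl member's to -3.1 kcal/mol; the two differ by 5.7 kcal/mol, with the isopropoxy member the lower. For the reaction energy in a conductor-like polarizable continuum model of toluene the calculation returns -9.6 kcal/mol for the isopropoxy member and -4.3 kcal/mol for the ethoxycarbonyl member; the two differ by 5.3 kcal/mol, with the isopropoxy member the lower. The difference, the ethoxycarbonyl member's reaction energy less the isopropoxy member's, is itself a reaction energy: that of a formal exchange, the ethoxycarbonyl member's reaction run forwards and the isopropoxy member's run backwards. The shifts from the gas phase to the conductor-like model of toluene are -0.8 kcal/mol (the isopropoxy member) and -1.2 kcal/mol (the ethoxycarbonyl member); with its sign, the difference is +5.7 kcal/mol before and +5.3 kcal/mol after the change, 0.4 kcal/mol apart. From 119 reactions of this class 104 pairs were formed and counted: the median shift of a reaction energy is 0.9 kcal/mol in size, the median change of a difference 0.3 kcal/mol; eight in ten differences change by 0.6 kcal/mol or less; of 76 pairs with a lower member in the gas phase, that member is still the lower in the conductor-like model of toluene in 68, the other one in none, and the call is too close in 8; this pair is part of that count. In the case of one more pair from this class, the difference in the conductor-like model of toluene can be put equal to the one in the gas phase, a rule that is off by 0.6 kcal/mol or less eight times out of ten; in 68 of the 76 ranked pairs the lower member stays the same; single reaction energies are shifted at least twice as much, 0.9 kcal/mol against 0.3 kcal/mol in the median; what is measured is the change of medium, not the error of the continuum model. This pair: a change of 0.4 kcal/mol in the difference, within the 0.6 kcal/mol that covers eight pairs in ten; the ranking is the same both times: the isopropoxy member lies lower in the gas phase and in the conductor-like model of toluene.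

How often such an estimate holds was counted on some computed cases of the class; for further cases it may hold less often.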